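Here is the structure on the board: `[c:9]1(-[n:4]2[c:7](c(N)c(C#N)[n:8]2)C(OC)=[O:1])[cH:5]ccc[c:3]1[N+:2]([O-])=[O:6]`. We begin at the methyl of the ester, walk through its oxygen to the carbonyl carbon, which also holds O1, and arrive at C7 on the five-membered ring. That ring also carries an amino group and a nitrile, and from C7 we step to N4, where N4-C9 joins it to a benzene ring. This is the moving part. Start and end carry the same drawing, with every bond kept. On the benzene ring we read C3 and C5 as the two neighbours of C9. The motion is the passage of two linked aromatic rings through a common plane. Next to the axis, N8 is bare, C7 bears an acyl carbon, C5 bears a hydrogen and C3 bears a nitro group. A neural network potential named OrbMol v2 provided the geometries and energies.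

The forecaster, holding only the drawing and the motion, reasoned that the ester on C7 and the nitro group on C3 crowded the moving bond from one side, and pictured a strongly twisted start with those groups roughly face to face. The forecaster stopped short of a fully perpendicular arrangement, supposing that some conjugation survived and that the electron-poor ester carbon gained a little from contact with a nitro oxygen. The flat form at issue seemed the easier of the two possible ones, with the ester passing the small H5 on C5 and the nitro group passing N8, which held only a lone pair. The forecaster still judged it costly: the ester had to turn out of the ring plane with its carbon pressing against H5, and the nitro group had to turn almost perpendicular to its ring, giving up conjugation, to keep O6 away from the lone pair of N8. The amino group and nitrile were set aside as remote, acting only by slightly reducing the electron density at N8. Ring-to-ring conjugation in the flat form looked likely to repay part of the cost, while the start had to give up its favourable contact between ester and nitro group. Adding these terms, the forecaster committed to a moderate barrier.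

Now we put the calculated path on the board. How far does the axis turn? The twist about N4-C9 reads 8° at the saddle point, against about 80° in the form it leaves and about 75° in the form it reaches. The guess of 66° for the twist at the start was about 14° too narrow. At the transition state C7 faces C5 and N8 faces C3. The torsion angle C7-N4-C9-C3 is 165° at the saddle point. The angle C7-N4-C9 moves from 128° through 132° in the transition structure to 128°, and N4-C9 stays at 1.43 Å throughout. We mark the ester side first, then the nitro side. At the saddle point, where C7 meets C5, O1···H5 is down to 1.98 Å. Where N8 passes C3, the nearest approach is N8···N2 at 2.54 Å. C3-N2 turns as well on the way. How much does the whole passage cost? Gas-phase electronic energy is meant, measured from the starting minimum, unless noted. On the board goes a barrier of 12.1 kcal/mol in electronic energy. A single starting conformer stands behind the barrier. Beside it we set 12.9 kcal/mol as the free energy of activation at 298 K (low modes after Grimme). For the barrier in electronic energy the guess came to 9.0 kcal/mol, 3.1 kcal/mol too low. The potential mimics ωB97M-V in def2-TZVPD. We then compare the two ends of the path. End minus start comes to 0.4 kcal/mol in electronic energy, and the two count as level. The free energy of the step at 298 K comes to 0.3 kcal/mol. We end with a limit on this survey. A second flat form, C7 beside C3, was left out.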